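`CC(C)(c1cccnc1)[C:1]#[CH:4].C[S:3][OH:5]>>CC(C)(c1cccnc1)/[CH:1]=[CH:4]/[S@@:3](C)=[O:5]`

`CCC(=O)C(C)(C)[C:1]#[CH:4].C[S:3][OH:5]>>CCC(=O)C(C)(C)/[CH:1]=[CH:4]/[S@:3](C)=[O:5]`

One class holds both reactions shown: taken from left to right as drawn, either one is a syn addition of a sulfenic acid to an alkyne over five centres, giving the vinyl sulfoxide.

One group separates the two reactions: the 3-pyridyl member carries a 3-pyridyl ring where the propanoyl member carries a propanoyl group. On the left-hand side of each reaction stand two molecules. One is a terminal alkyne, with a triple bond between C1 and C4 and a hydrogen on C4; the other is the sulfenic acid, whose sulfur S3 bears a methyl group and the oxygen O5, and O5 bears the hydrogen H5. On the right-hand side of each stands one molecule, the vinyl sulfoxide. In both members the right-hand side has two bonds that the left-hand side has not: C1-H5 and C4-S3. The O5-H5 bond is gone. C1 and C4 are joined by a double bond on the right-hand side, and the sulfur-oxygen bond, drawn single on the left, is drawn double there. The changed group is bonded to a carbon that also bears two methyl groups, and that carbon is bonded to C1, on both sides of both reactions. The 3-pyridyl ring is attached through a ring carbon, the propanoyl group through its carbonyl carbon. The group stands on no atom whose bonds change, but on a neighbour of one.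

The four reaction energies are electronic energies, computed at B3LYP-D3(BJ)/def2-SVP; two reaction energies within 1.0 kcal/mol of each other are too close to call; otherwise the more negative one is named as the lower; both reaction energies are defined alike: the difference between the separate, relaxed molecules of the two sides, with the left-hand side subtracted; structures are not part of the comparison: reactants and products are the gas-phase ones in both media. In the gas phase, -26.6 kcal/mol is computed as the reaction energy of the 3-pyridyl member, -25.5 kcal/mol as that of the propanoyl member, so that the 3-pyridyl member lies 1.1 kcal/mol lower. The 3-pyridyl member has a reaction energy of -26.3 kcal/mol in a conductor-like polarizable continuum model of toluene, the propanoyl member one of -25.5 kcal/mol: too close to call, the difference being 0.8 kcal/mol. The difference, the propanoyl member's reaction energy less the 3-pyridyl member's, is what a formal exchange would cost or give: the propanoyl member's reaction forwards together with the 3-pyridyl member's backwards. The shifts from the gas phase to the conductor-like model of toluene are +0.3 kcal/mol (the 3-pyridyl member) and 0.0 kcal/mol (the propanoyl member): the difference goes from +1.1 kcal/mol to +0.8 kcal/mol, a change of 0.3 kcal/mol. For 279 counted pairs from 200 reactions of the class, signs aside, the median is 0.6 kcal/mol for a reaction energy's shift and 0.3 kcal/mol for a difference's change, and 0.5 kcal/mol bounds the change in eight pairs out of ten; ranking is possible in the gas phase for 191 pairs: in the conductor-like model of toluene the ranking comes out the same in 181, opposite in none, too close to call in 10; this pair is one of the pairs counted for the class. In the case of one more pair from this class, the difference in the gas phase is kept as the estimate in the conductor-like model of toluene, with 0.5 kcal/mol either way covering eight cases out of ten; in 181 of the 191 ranked pairs the lower member stays the same; for a single reaction energy the median shift is 0.6 kcal/mol: at least twice a difference's 0.3 kcal/mol; whether the continuum model is right in itself, these counts do not say. The rule, applied to this pair, misses by 0.3 kcal/mol, within the 0.5 kcal/mol allowed; the ranking that can be given in the gas phase, with the 3-pyridyl member lower, is too close to call in the conductor-like model of toluene.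

How often such an estimate holds was counted on some computed cases of the class; for further cases it may hold less often.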